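How far does the barrier of this step depend on the level of theory I pick?

Let us start with the drawing and leave the energies for a moment. The step as drawn is `Fc1c(F)c(F)c([N:7]=[N+:3]=[N-:6])c(F)c1F.C1CC1[C:4]#[CH:5]>>Fc1c(F)c(F)c(-[n:7]2[n:3][n:6][cH:5][c:4]2C2CC2)c(F)c1F`. On the left, N7 is the azide nitrogen that carries the benzene ring with its five fluorine atoms. N3 stands in the middle of the azide chain with the positive formal charge, and N6 stands at its end with the negative one. In the alkyne, C4 carries the cyclopropyl group and C5 carries a hydrogen. On the right, N7 is bonded to C4 and N6 is bonded to C5, and these are the two new bonds: N7-C4 forms and N6-C5 forms. The product has a new five-membered ring of three nitrogen atoms and two carbon atoms. In that ring, the nitrogen with the fluorinated ring and the carbon with the cyclopropyl group are direct neighbours.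

As drawn, from left to right, this step is a 1,3-dipolar cycloaddition of an azide to an alkyne.

The saddle point and the minima on both sides were optimised at B3LYP-D3(BJ)/def2-SVP, in gas phase. Every other level here is a single point on those same geometries. What does each of those levels do to the barrier? What height does each one give? And what reaction energy goes with each?

One convention comes in here: unless something else is named, barriers are counted from the separated molecules and given in electronic energy, in the gas phase, at B3LYP-D3(BJ)/def2-SVP.

Take the shifts one level at a time. Start with the level that keeps the basis set of the geometry's level and changes the functional. With B3LYP-D3(BJ)/def2-SVP as the reference, PBE0-D3(BJ)/def2-SVP//B3LYP-D3(BJ)/def2-SVP moves the barrier, counted from the separated molecules, by no more than 0.4 kcal/mol, in electronic energy in the gas phase: the two values count as about the same. Now stay on that basis set and take a third functional. With B3LYP-D3(BJ)/def2-SVP as the reference, ωB97X-D/def2-SVP//B3LYP-D3(BJ)/def2-SVP gives a barrier, counted from the separated molecules, that is 4.3 kcal/mol higher, in electronic energy in the gas phase. Then keep this third functional and change the basis set. With B3LYP-D3(BJ)/def2-SVP as the reference, ωB97X-D/6-311+G(d,p)//B3LYP-D3(BJ)/def2-SVP gives a barrier, counted from the separated molecules, that is 5.3 kcal/mol higher, in electronic energy in the gas phase.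

Now for the barriers themselves, in the same order of levels. The reference for all three shifts is a barrier of 10.4 kcal/mol above the separated molecules, in electronic energy at B3LYP-D3(BJ)/def2-SVP in the gas phase. The second functional brings a barrier of 10.8 kcal/mol above the separated molecules, in electronic energy at PBE0-D3(BJ)/def2-SVP//B3LYP-D3(BJ)/def2-SVP in the gas phase. The third functional, on the same basis set, comes with a barrier of 14.7 kcal/mol above the separated molecules, in electronic energy at ωB97X-D/def2-SVP//B3LYP-D3(BJ)/def2-SVP in the gas phase. Its partner with the other basis set carries a barrier of 15.7 kcal/mol above the separated molecules, in electronic energy at ωB97X-D/6-311+G(d,p)//B3LYP-D3(BJ)/def2-SVP in the gas phase.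

The same four levels also price the whole step, from the separate starting molecules to the product. The reference level has a reaction energy of -70.6 kcal/mol between the separate, relaxed molecules of the two sides, in electronic energy at B3LYP-D3(BJ)/def2-SVP in the gas phase. Next in the same order stands a reaction energy of -79.7 kcal/mol between the separate, relaxed molecules of the two sides, in electronic energy at PBE0-D3(BJ)/def2-SVP//B3LYP-D3(BJ)/def2-SVP in the gas phase. Then comes a reaction energy of -78.6 kcal/mol between the separate, relaxed molecules of the two sides, in electronic energy at ωB97X-D/def2-SVP//B3LYP-D3(BJ)/def2-SVP in the gas phase. The last entry, with the other basis set, is a reaction energy of -73.5 kcal/mol between the separate, relaxed molecules of the two sides, in electronic energy at ωB97X-D/6-311+G(d,p)//B3LYP-D3(BJ)/def2-SVP in the gas phase.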